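The methyl member: `C[C:5]1=[CH:3][CH:2]=[CH:6]C1.N#C[C:1]#[CH:4]>>C[C@:5]12C[C@H:6]([CH:2]=[CH:3]1)[CH:4]=[C:1]2C#N`. The methoxy member: `CO[C:5]1=[CH:3][CH:2]=[CH:6]C1.N#C[C:1]#[CH:4]>>CO[C@@:5]12C[C@@H:6]([CH:2]=[CH:3]1)[CH:4]=[C:1]2C#N`. The two reactions shown share their class: either one, taken from left to right as drawn, is a Diels-Alder reaction with an alkyne as the dienophile.

Both the methyl member and the methoxy member have the same alkyne on the left-hand side, with C1 triply bonded to C4, the cyano group on C1 and a hydrogen on C4. The other left-hand molecule in each member is a five-membered ring of C5, C3, C2, C6 and an unlabelled methylene carbon, with double bonds between C5 and C3 and between C2 and C6, and a single bond between C3 and C2. The right-hand side of each member is one bicyclic molecule: a six-membered ring of C5, C3, C2, C6, C4 and C1, with the methylene carbon bridging C5 and C6. Two bonds form, C5-C1 and C6-C4, and none breaks. C3-C2 rises to a double bond. C5-C3 drops to a single bond, and C2-C6 drops to a single bond. C1-C4, triple on the left, is double on the right. The changed group is the one on C5: a methyl group in the methyl member, and a methoxy group, bonded through its oxygen, in the methoxy member. On each side it sits directly on C5, an atom whose bonds change.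

Neither the kind of energy nor the level changes: each number is an electronic reaction energy at B3LYP-D3(BJ)/def2-SVP; both reaction energies are defined alike: the difference between the separate, relaxed molecules of the two sides, with the left-hand side subtracted; the four numbers rest on the structures optimised in the gas phase; lower means further towards the negative; at 1.0 kcal/mol or less apart, two reaction energies are too close to call. In the gas phase, -38.2 kcal/mol is computed as the reaction energy of the methyl member, -34.4 kcal/mol as that of the methoxy member; the two differ by 3.8 kcal/mol, with the methyl member the lower. Taken in a conductor-like polarizable continuum model of acetonitrile, the reaction energy is -37.6 kcal/mol in the methyl member's case and -34.0 kcal/mol in the methoxy member's; the difference comes to 3.6 kcal/mol, and the lower value belongs to the methyl member. The methoxy member's reaction energy less the methyl member's equals the energy of an exchange on paper, in which the methoxy member's reaction runs forwards and the methyl member's backwards. From the gas phase to the conductor-like model of acetonitrile, +0.6 kcal/mol is the shift of the methyl member's reaction energy and +0.4 kcal/mol that of the methoxy member's; with its sign, the difference is +3.8 kcal/mol before and +3.6 kcal/mol after the change, 0.2 kcal/mol apart. For this class the count runs over 67 pairs, which draw on 89 reactions: the median shift of a reaction energy is 1.1 kcal/mol in size, the median change of a difference 0.4 kcal/mol; eight in ten differences change by 0.9 kcal/mol or less; a lower member can be named in the gas phase in 53 pairs: in the conductor-like model of acetonitrile the same member is lower in 46, the other in none, and the call is too close in 7; this pair was itself counted. If a further pair from the class is to be judged, the difference in the gas phase is kept as the estimate in the conductor-like model of acetonitrile, with 0.9 kcal/mol either way covering eight cases out of ten; of the 53 ranked pairs the ranking survives in 46; single reaction energies are shifted at least twice as much, 1.1 kcal/mol against 0.4 kcal/mol in the median; what is measured is the change of medium, not the error of the continuum model. The rule, applied to this pair, misses by 0.2 kcal/mol, within the 0.9 kcal/mol allowed; the ranking is the same both times: the methyl member lies lower in the gas phase and in the conductor-like model of acetonitrile.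

How often such an estimate holds was counted on some computed cases of the class; for further cases it may hold less often.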